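The bonds to be made and broken can all be read from the labelled reaction `CC(=O)[C:5]#[N+:1][S-:8].C/[CH:2]=[N:4]/C>>CC(=O)[C:5]1=[N:1][S:8][C@H:2](C)[N:4]1C`. As drawn, from left to right, this step is a 1,3-dipolar cycloaddition of a nitrile sulfide to an imine. C5-N4 and S8-C2 are the two bonds that form, and none is drawn as breaking outright. The left side holds two separate molecules. One is the nitrile sulfide, which has an acetyl group on C5, a triple bond C5-N1, the formal positive charge on N1 and the formal negative charge on S8. The other is the imine, with a double bond N4-C2; C2 carries a methyl group and a hydrogen, N4 carries a methyl group, and the two methyl groups are drawn trans across that double bond. The right side holds one neutral molecule, a five-membered ring made of one sulfur, two nitrogens and two carbons. The new bond C5-N4 joins the nitrile carbon to the imine nitrogen, and the new bond S8-C2 joins the terminal sulfur to the imine carbon. C5-N1 is drawn as a double bond in the ring, and N4-C2 drops to a single bond. S8, which had one bond on the left, now has two, to N1 and to C2. N4 now has three single bonds. C2 is drawn as a stereocentre with one configuration. The geometries, the harmonic frequencies and the energies all come from one level, B3LYP-D3(BJ)/def2-SVP in the gas phase; in this class two molecules become one; the two reaction energies told here are taken between the separate, relaxed molecules of the two sides, as the product side's energy less the reactant side's; each species counts as an ideal gas at 1 atm, 298.15 K. This step has an electronic reaction energy of -45.7 kcal/mol; in free energy it stands at -28.3 kcal/mol: a correction of +17.4 kcal/mol. +14.4 kcal/mol is the entropy term by itself: two freely moving molecules have become one, which trades translation and rotation for vibration; the rest of the correction, +3.0 kcal/mol, is zero-point energy and thermal enthalpy. Across all classes, over 22,021 computed steps in which two molecules become one (none larger than 28 non-hydrogen atoms), the median of the corrections is +18.1 kcal/mol and four in five fall between +16.1 kcal/mol and +19.7 kcal/mol; so a step of no known class is estimated by its electronic reaction energy plus 18.1 kcal/mol, with 2.0 kcal/mol as the margin. That count is mostly of cycloadditions, though, and a whole class of any kind can lie outside its margin, often at about 15 kcal/mol. In this one class 69 steps are counted: median correction +17.5 kcal/mol, four fifths of them between +15.9 kcal/mol and +18.8 kcal/mol; the step told here stands inside that range. The class's rule gives a further step's reaction energy in free energy as its electronic reaction energy plus 17.5 kcal/mol, give or take 1.6 kcal/mol, that range's farthest reach from its median; neither margin says how accurate a reaction energy is at this level: each measures the spread of the correction. Worked on this step, the rule by the count of molecules gives -27.6 kcal/mol; computed: -28.3 kcal/mol; 0.7 kcal/mol apart, inside the count's margin of 2.0 kcal/mol. With the class's median instead, -45.7 kcal/mol plus 17.5 kcal/mol makes -28.2 kcal/mol, 0.1 kcal/mol away from the computed -28.3 kcal/mol, inside the class's margin of 1.6 kcal/mol; of the two the class's rule lands nearer.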